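The forecaster thought at once of the five-membered ring and of the one carbon that would have to leave it. The step as drawn is `COC(=O)[C:8]1=[CH:6][N:7](C)[C:10](=[O:3])[C:4]1=[O:1]>>COC(=O)[C:8](/[CH:6]=[N:7]/C)=[C:4]=[O:1].[C-:10]#[O+:3]`. As drawn, from left to right, this step is a loss of carbon monoxide from a pyrrole-2,3-dione to an imidoylketene. The ring holds N7, C6, C8, C4 and C10. C10 bears O3 and stands between N7 and C4, C4 bears O1, C8 bears the ester group and N7 bears a methyl group. Two bonds break, N7-C10 and C10-C4, and C10 leaves with O3. In the open chain on the right, N7-C6 rises to a double bond, C8-C6 drops to a single bond and C4-C8 rises to a double bond, while in the carbon monoxide C10-O3 rises to a triple bond.

The forecaster reasoned that the two breaking bonds would be unequal. It judged the link between the two carbonyl carbons to be weak. Conjugation of the developing ketene with the ester group should ease the stretching of that link further. The forecaster thought of N7-C10 as an amide bond stiffened by donation from the nitrogen lone pair into the carbonyl. It expected C10-C4 to be much stretched at the transition state and N7-C10 to be stretched far less. The forecaster assumed that the push of the nitrogen and the pull of the ester would bring the barrier down somewhat from that of an unactivated ring. It reasoned that one bond would be largely broken and the other mostly intact at the transition state. The forecaster judged the product to lie not strongly downhill. It concluded that the transition state would stand in the middle of the path.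

Now the calculation. As a convention for the rest of this discussion, unless the sentence names something else, read every energy as electronic energy at B3LYP-D3(BJ)/def2-SVP in the gas phase and every barrier as measured from the reactant at its lowest located minimum. The path has a single stage. The optimised reactant has N7-C10 measuring 1.41 Å at the reactant end of the path, and the optimised saddle point has N7-C10 measuring 2.11 Å at the transition state. The forecast of 1.75 Å for N7-C10 came out 0.36 Å too short. On the carbon-carbon side the calculation records C10-C4 measuring 1.58 Å at the reactant end of the path and then C10-C4 measuring 2.25 Å at the transition state. For this bond, the forecast of 2.20 Å for C10-C4 came out 0.05 Å too short, which counts as a hit.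

How far the electrons have moved is a separate question from the distances. Charges are IAO charges and bond orders are Wiberg bond orders in the IAO basis. The carbon that leaves carries 0.38 e on C10 at the reactant end of the path and then 0.19 e on C10 at the transition state. Its ring neighbour carries 0.31 e on C4 at the reactant end of the path and then 0.45 e on C4 at the transition state. Around the rest of the framework the saddle point has N7-C6 with a bond order of 1.78, C4-C8 with a bond order of 1.41 and C8-C6 with a bond order of 1.12. The carbon-oxygen bonds come to C10-O3 with a bond order of 2.35 and C4-O1 with a bond order of 2.03. For the two breaking bonds, the bond order of N7-C10 at the transition state, 0.30, and that of C10-C4, 0.26, are about the same. N7-C10 has made 74% of its change in bond order at the transition state, and C10-C4 has made 70% of its change in bond order. The guess that one bond would stay mostly intact does not hold: the two break more evenly than forecast. On average the two breaking bonds stand at 72% of their change in bond order. The blind forecast that the transition state would be central does not hold: the transition state is late.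

The energies remain. For the step as a whole, the calculation arrives at a reaction energy that comes to 35.0 kcal/mol in electronic energy between the separate, relaxed molecules of the two sides at B3LYP-D3(BJ)/def2-SVP in the gas phase. The step has a barrier that comes to 39.4 kcal/mol in electronic energy above the reactant at its lowest located minimum at B3LYP-D3(BJ)/def2-SVP in the gas phase. The blind forecast of 32.0 kcal/mol for the barrier in electronic energy above the reactant at its lowest located minimum at B3LYP-D3(BJ)/def2-SVP in the gas phase came out 7.4 kcal/mol too low. This step's reaction energy is better taken from ωB97M-V/def2-TZVP, which on the same geometries gives +25.1 kcal/mol.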